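As drawn in `Br[C:4]#[N+:8][O-:7].C=CCOC(=O)[CH:9]=[CH2:6]>>C=CCOC(=O)[C@@H:9]1[C:4](Br)=[N:8][O:7][CH2:6]1`, a bromine atom sits on C4, an ester group sits on C9, and C6 is a methylene end.

As drawn, from left to right, this step is a 1,3-dipolar cycloaddition of a nitrile oxide to an alkene.

The left side holds `[O-:7][N+:8]#[C:4]Br`, bromonitrile oxide, in which C4 is triply bonded to N8 and N8 bears O7, with a formal positive charge on N8 and a formal negative charge on O7. Beside it stands `C=CCOC(=O)[CH:9]=[CH2:6]`, the allyl ester of acrylic acid, with a double bond between C9 and C6 and one hydrogen on C9. The right side holds one molecule, `C=CCOC(=O)[C@H:9]1[CH2:6][O:7][N:8]=[C:4]1Br`, whose ring of five atoms consists of one oxygen, one nitrogen and three carbons, in the sequence O7, N8, C4, C9, C6. Two bonds form: C4-C9 joins the bromine-bearing carbon to the ester-bearing carbon, and O7-C6 joins the oxygen to the methylene end. No bond breaks as drawn. C4-N8, a triple bond on the left, is a double bond on the right, and C9-C6 drops to a single bond. N8 and O7 carry no formal charge in the product, and C9, bonded to its hydrogen, the ester group, C4 and C6, is drawn as a stereocentre.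

A reaction energy is the difference between the separate, relaxed molecules of the two sides; the energies are electronic, in the gas phase; the geometries come from B3LYP-D3(BJ)/def2-SVP and stay the same at both levels. From M06-2X/def2-TZVP to ωB97M-V/def2-TZVP this step's reaction energy goes from -50.8 kcal/mol to -54.5 kcal/mol, a shift of -3.7 kcal/mol. For this class (1,539 counted steps), the shift has a median of -4.3 kcal/mol, eight of ten from -5.1 kcal/mol to -3.3 kcal/mol; among those counted, this step lies inside that span. Given a further step of the class, take 4.3 kcal/mol off the value at M06-2X/def2-TZVP, and the result estimates that step's reaction energy at ωB97M-V/def2-TZVP, give or take 1.0 kcal/mol, as far as that span reaches from the median; that margin is on the change of level alone. On this step: -50.8 kcal/mol less 4.3 kcal/mol gives -55.1 kcal/mol, where ωB97M-V/def2-TZVP gives -54.5 kcal/mol; the difference, 0.6 kcal/mol, is inside the margin.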